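Take the ring of `C[C@:8]1(c2cccc([N+](=O)[O-])c2)[CH2:9][C:4](=O)[O:2]1`: it has four members, C8, C9, C4 and O2. Now go round it with me. C8 carries a methyl group and a phenyl ring with a nitro group in the meta position, and it is also bonded to the ring oxygen O2. Next to it sits C9, a plain methylene. C4 is the carbonyl carbon, with its own exocyclic oxygen, and it closes the ring through O2, so the ester group lies inside the ring.

What do the products tell you? On one side you have `C[C:8](=[O:2])c1cccc([N+](=O)[O-])c1`, on the other the ketene `[CH2:9]=[C:4]=O`. Compare them with the ring and you can read off the changes. Two bonds break, C9-C8 and O2-C4. Notice that these are opposite sides of the ring: they share no atom. The other two sides remain. C8-O2 rises to a double bond, which gives the ketone. C9-C4 rises to a double bond, which gives the ketene. The methyl group and the nitro-bearing ring stay on C8, and the stereocentre drawn at C8 is gone in the ketone.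

What is open, then? How high is the barrier? Where on the path does the transition state lie? And do the two ring bonds change together or one after the other?

To walk the path, you need two conventions. What follows is electronic energy at B3LYP-D3(BJ)/def2-SVP in the gas phase wherever nothing else is named, with each barrier counted from the minimum at the reactant end of the path. Also, by bond order is meant the Wiberg bond order in the IAO basis, by charge the IAO charge.

Keep your eye on the two ring bonds that break, and look at where their atoms stand. 24% into the stretch of the path in which the bonds change, the electronic energy at B3LYP-D3(BJ)/def2-SVP in the gas phase stands at 33.3 kcal/mol above the minimum at the reactant end of the path; C9-C8 is 1.97 Å long (bond order 0.75), O2-C4 is 1.42 Å long (0.90).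

Now go on to the top of the climb. How high is it? The calculation finds a barrier in electronic energy above the minimum at the reactant end of the path at B3LYP-D3(BJ)/def2-SVP in the gas phase that comes to 47.7 kcal/mol. Right beside it stands a barrier in electronic energy above the minimum at the reactant end of the path at ωB97M-V/def2-TZVP//B3LYP-D3(BJ)/def2-SVP in the gas phase that comes to 54.4 kcal/mol.

Where does that saddle point sit? 49% into the stretch of the path in which the bonds change, the electronic energy at B3LYP-D3(BJ)/def2-SVP in the gas phase stands at 46.7 kcal/mol above the minimum at the reactant end of the path; C9-C8 is 2.31 Å long (bond order 0.42), O2-C4 is 1.54 Å long (0.72). The transition state lies at 58% of the stretch of the path in which the bonds change, and judged by how far the bond changes have come, the transition state is central.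

What about the two breaking bonds, taken one against the other? C9-C8 reaches half of its change at 45% of the stretch of the path in which the bonds change, and O2-C4 reaches half of its change at 63% of that stretch. At the transition state, O2-C4 is less advanced than C9-C8.

Is there a resting place on the way from the ring to the two products? The path has a single stage.

Finally, follow the same two distances toward the ketone and the ketene. 98% into the stretch of the path in which the bonds change, the electronic energy at B3LYP-D3(BJ)/def2-SVP in the gas phase stands at 33.0 kcal/mol above the minimum at the reactant end of the path; C9-C8 is 2.73 Å long (bond order 0.02), O2-C4 is 2.17 Å long (0.10).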